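The forecaster pictured the step as a shift of the amide nitrogen along a chain of three carbons. In `C[C:4](C)=[CH:8][C:3](=[O:2])[NH:9]C` N9 is bonded to the carbonyl carbon C3, which is joined through C8 to C4, the carbon that carries two methyl groups. In `C[C:4](C)([CH:8]=[C:3]=[O:2])[NH:9]C` N9 is bonded to C4. N9-C4 forms, N9-C3 breaks. N9, C3, C8 and C4 make up a ring of four atoms at the transition state, and O2 stands outside it.

How high would the barrier be? The forecaster reasoned that the reactant has a conjugated amide that the product lacks, so the step should cost energy. It reasoned that a nitrogen bridging two carbons in a four-centred arrangement could not draw on a smooth cyclic flow of electrons. The lone pair on nitrogen was thought to soften this problem and not to remove it. The two methyl groups on C4 should, in the forecaster's view, support positive character growing there as the nitrogen comes near. The forecaster judged that the breaking of the amide bond would outweigh these aids, and it concluded that the barrier should be large.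

Where on the path would the saddle point lie? The forecaster argued that a step costing so much energy should have a late transition state, one that would look like the ketene side. The amide bond was expected to be already long there, and the new bond to nitrogen was expected to be well on its way yet still stretched.

Now to the optimised saddle point, and to the new bond as the opening question. It is a proper saddle point, with a single imaginary frequency of 428i cm-1. The geometry there has N9-C4 at 2.00 Å at the transition state, against N9-C4 at 1.47 Å at the product end of the path. On this distance, the blind forecast of 2.02 Å for N9-C4 at the transition state came out 0.02 Å too long, which counts as a hit.

What of the amide bond? The calculation starts from N9-C3 at 1.37 Å at the reactant end of the path and finds N9-C3 at 1.54 Å at the transition state. The forecast of 1.88 Å for N9-C3 came out 0.34 Å too long.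

Which of the two distances moves in the imaginary mode? In that vibration N9-C4 makes up 93% of the stretching of the two forming and breaking bonds in the imaginary mode, and N9-C3 makes up 7% of the stretching of the two forming and breaking bonds in the imaginary mode.

How far have the bonds come in terms of bond order? A word on terms: by bond order is meant the Wiberg bond order in the IAO basis, by charge the IAO charge, at B3LYP-D3(BJ)/def2-SVP. The saddle point shows an N9-C4 bond order of 0.48 at the transition state and an N9-C3 bond order of 0.83. Along the carbon chain the analysis finds a C4-C8 bond order of 1.24 and a C3-C8 bond order of 1.35, and outside the ring a C3-O2 bond order of 1.68. Counted as progress, N9-C4 stands at 48% of its change in bond order, while N9-C3 stands at 30% of its change in bond order. On average the two forming and breaking bonds stand at 39% of their change in bond order. As to the place of the saddle point on the path, the blind forecast that the transition state would be late does not hold: the saddle point is early.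

What does the step cost? The convention comes before the energies: unless something else is named, an energy here is an electronic energy at M06-2X/def2-TZVP on geometries from B3LYP-D3(BJ)/def2-SVP in the gas phase, and a barrier is counted from the minimum at the reactant end of the path. Between its two ends the path has a reaction energy of 23.1 kcal/mol in electronic energy between the minima at the two ends of the path at M06-2X/def2-TZVP//B3LYP-D3(BJ)/def2-SVP in the gas phase. Two other functionals were applied to the same geometries. One of them yields a barrier in electronic energy above the minimum at the reactant end of the path at B3LYP-D3(BJ)/def2-SVP in the gas phase that comes to 56.1 kcal/mol. The other yields a barrier in electronic energy above the minimum at the reactant end of the path at ωB97M-V/def2-TZVP//B3LYP-D3(BJ)/def2-SVP in the gas phase that comes to 56.4 kcal/mol. The climb to the saddle point is then a barrier in electronic energy above the minimum at the reactant end of the path at M06-2X/def2-TZVP//B3LYP-D3(BJ)/def2-SVP in the gas phase that comes to 58.3 kcal/mol. For this height, the blind forecast of 55.0 kcal/mol for the barrier in electronic energy above the minimum at the reactant end of the path at M06-2X/def2-TZVP//B3LYP-D3(BJ)/def2-SVP in the gas phase came out 3.3 kcal/mol too low.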